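`COc1ccc([C:1]([CH:8]=[CH2:3])=[CH2:4])cc1.N#C[C:9]#[CH:5]>>COc1ccc([C:1]2=[CH:8][CH2:3][CH:5]=[C:9](C#N)[CH2:4]2)cc1`

`C[C:1]([CH:8]=[CH2:3])=[CH2:4].N#C[C:9]#[CH:5]>>C[C:1]1=[CH:8][CH2:3][CH:5]=[C:9](C#N)[CH2:4]1`

The two reactions drawn here belong to one class: read from left to right, each is a Diels-Alder reaction with an alkyne as the dienophile.

Same in the 4-methoxyphenyl member and the methyl member: the alkyne partner, with its triple bond C5-C9, a hydrogen on C5 and a cyano group on C9. Also the same is the four-carbon diene chain, running C3, C8, C1, C4, where C3 and C4 are methylene ends and C8 carries one hydrogen. Two bonds form, C3-C5 and C4-C9, each joining a methylene end of the diene to an alkyne carbon. Nothing is drawn as breaking. The rest is a reshuffle of bond orders in the drawing: C3-C8 drops to a single bond, C1-C4 drops to a single bond, C8-C1 rises to a double bond, and C5-C9 drops to a double bond.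

The one group that changes sits on C1. In the 4-methoxyphenyl member, C1 carries a benzene ring with a methoxy group on the ring carbon opposite the point of attachment; in the methyl member, C1 carries a methyl group. C1 is an inner atom of the diene and takes part in neither new bond, but it is directly bonded to C4, which does.

Each product is a six-membered carbon ring, going round as C1, C8, C3, C5, C9, C4, with double bonds at C8-C1 and C5-C9 and methylene carbons at C3 and C4. C4 stands between the ring carbon holding the changed group and the ring carbon holding the cyano group.

Electronic energy and the gas phase apply to every barrier here; each structure is the one optimised at B3LYP-D3(BJ)/def2-SVP, whatever the level of its energy; at 1.0 kcal/mol or less a gap counts as too close to call; either member's barrier starts from the separated molecules.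

The 4-methoxyphenyl member comes to a barrier of 11.4 kcal/mol at B3LYP-D3(BJ)/def2-SVP, the methyl member to one of 13.8 kcal/mol: the 4-methoxyphenyl member has the lower barrier, by 2.4 kcal/mol.

The barriers at ωB97M-V/def2-TZVP are 17.6 kcal/mol for the 4-methoxyphenyl member and 20.0 kcal/mol for the methyl member; between the two lies a gap of 2.4 kcal/mol, the 4-methoxyphenyl member being the lower.

The change from B3LYP-D3(BJ)/def2-SVP to ωB97M-V/def2-TZVP moves the 4-methoxyphenyl member's barrier by +6.2 kcal/mol and the methyl member's by +6.2 kcal/mol; the gap, the methyl member's barrier less the 4-methoxyphenyl member's, stays at +2.4 kcal/mol: unchanged to the tenth.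

Taking the counted pairs of the class together, 215 pairs of 239 reactions, the sizes of the moves have these medians: 5.9 kcal/mol for a barrier, 0.5 kcal/mol for a gap; for eight of ten gaps the move is 1.0 kcal/mol or less; of the 138 pairs whose gap is called at B3LYP-D3(BJ)/def2-SVP, the order at ωB97M-V/def2-TZVP is the same in 113, the reverse in 1 and too close to call in 24; the class's count takes in this pair too.

Should a further pair of this class come up, the gap at ωB97M-V/def2-TZVP is usually found within 1.0 kcal/mol of the gap at B3LYP-D3(BJ)/def2-SVP; the barriers themselves move at least twice as far: 5.9 kcal/mol in the median against 0.5 kcal/mol; these numbers are on the change of level alone, not on how true either level is.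

Here the gap moves by 0.0 kcal/mol, which is within the allowance of 1.0 kcal/mol; and the order stands: the lower barrier is the 4-methoxyphenyl member's at B3LYP-D3(BJ)/def2-SVP and at ωB97M-V/def2-TZVP.

How often such an estimate holds was counted on some computed cases of the class; for further cases it may hold less often.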